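Which bonds have to be made and broken, between which labelled atoms, in the step `C[Si](C)(C)C/[C:1]([CH-:4][N+:6]#[C:5]C)=[N:9]\C>>C[Si](C)(C)C[c:1]1[cH:4][n:6][c:5](C)[n:9]1C`?

As drawn, from left to right, this step is a ring closure of a C-imidoyl nitrile ylide to an imidazole.

One bond has to be made, C5-N9, and no bond of the reactant has to be broken outright. The other changes lie in the bonds that stay. On the left stands a single open-chain molecule with two formal charges: N6 carries the plus charge, and C4, which bears one hydrogen, carries the minus charge. In this drawing C5-N6 is a triple bond, C1-N9 a double bond and C4-C1 a single bond. On the right stands a single neutral molecule, a five-membered ring of three carbon atoms and two nitrogen atoms. The atoms on the two sides are the same. The new bond C5-N9 closes that ring, and N9 ends up bonded to three carbon atoms: C1, C5 and the carbon of its methyl group. In a Kekulé drawing of the product, C5-N6 is a double bond, C1-N9 drops to a single bond, and C4-C1 rises to a double bond. The charges on N6 and C4 are gone. C5, one end of the new bond, carries a methyl group. The trimethylsilylmethyl group stands on C1.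

The two reaction energies told here are taken between the reactant and the product, each at its lowest located minimum, as the product side's energy less the reactant side's; throughout this class one molecule becomes another; the geometries, the harmonic frequencies and the energies all come from one level, B3LYP-D3(BJ)/def2-SVP in the gas phase. For this step the calculation gives a reaction energy of -59.1 kcal/mol in electronic energy and of -56.4 kcal/mol with zero-point energy: its correction is +2.7 kcal/mol. Zero-point energy is what vibrations hold even at absolute zero; the number of molecules stays the same, so no free motion is traded for vibration: the correction comes from vibrations that have grown stiffer or softer. Over 14,077 computed steps of every class in which one molecule becomes another (up to 26 non-hydrogen atoms), around a median of 0.0 kcal/mol, four in five of the corrections lie from -0.9 kcal/mol to +1.8 kcal/mol; a step of an unknown class can go by its electronic reaction energy alone, give or take 1.8 kcal/mol. In this class by itself 43 steps are counted: a median correction of +3.0 kcal/mol, with four in five from +2.7 kcal/mol to +3.3 kcal/mol; this step lies at the lower end of that range. The finer rule puts the reaction energy with zero-point energy of a further step of the class at its electronic reaction energy plus 3.0 kcal/mol, margin 0.3 kcal/mol, as far as that range reaches from the median; neither margin says how accurate a reaction energy is at this level: each measures the spread of the correction. This step by the coarser rule: -59.1 kcal/mol unchanged, against -56.4 kcal/mol from the calculation, a gap of 2.7 kcal/mol, outside that rule's margin of 1.8 kcal/mol. Worked with the class's median, -59.1 kcal/mol plus 3.0 kcal/mol comes to -56.1 kcal/mol, 0.3 kcal/mol from the computed -56.4 kcal/mol, inside the class's margin of 0.3 kcal/mol; the nearer estimate is the class's.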